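Look at the groups on the reacting atoms in this reaction: `FC(F)(F)[C:1]([S:4][CH2:7][CH:6]=[CH2:5])=[CH2:9]>>FC(F)(F)[C:1](=[S:4])[CH2:9][CH2:5][CH:6]=[CH2:7]`. What sits on C1? The trifluoromethyl group, a double bond to the methylene carbon C9, and a single bond to the sulfur S4. And what stands on the other side of the sulfur? An allyl group: S4 is bonded to the methylene carbon C7, C7 is bonded to C6, and C6 carries a double bond to the terminal methylene carbon C5.

Now walk along the chain from C9 to C5, and you pass C9, C1, S4, C7, C6 and C5. That is a chain of six atoms with a double bond at each end, and both ends are methylene carbons. What does the product do with this chain? Compare the two drawings and you see C9 and C5 bonded to each other: C9-C5 forms. You also see the sulfur parted from the allyl carbon: S4-C7 breaks. One bond forms and one breaks, and what of the double bonds? C1-S4 rises to a double bond, which gives a thioketone carbon that keeps its trifluoromethyl group. C9-C1 drops to a single bond. At the other end of the chain, C7-C6 rises to a double bond and C6-C5 drops to a single bond.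

Notice what has become of the allyl group. It has left the sulfur for carbon, and it is now attached through C5, the opposite end from C7. The new terminal double bond lies between C6 and C7. Nothing has entered or left, so the product is an isomer of the reactant. The trifluoromethyl group stays on C1, its own bonds untouched.

At the saddle point, the six reacting atoms form a ring, and that ring has the shape of a boat. How high is the pass?

Each number in a solvent rests on single points at the gas-phase geometries, in electronic energy at B3LYP-D3(BJ)/def2-SVP, and is set against the gas phase; the barrier is counted from the minimum at the reactant end of the path; up to 0.5 kcal/mol counts as about the same. The calculation gives this rearrangement a barrier of 20.8 kcal/mol in the gas phase. The conductor-like model lowers the barrier by 0.7 kcal/mol in acetonitrile and lowers it by 0.3 kcal/mol in toluene: the second counts as about the same as in the gas phase. SMD lowers the barrier by 1.2 kcal/mol in acetonitrile and lowers it by 0.8 kcal/mol in toluene. The conductor-like model and SMD lie within 0.5 kcal/mol of each other in the barrier, for each solvent. By charge is meant the IAO charge. As drawn, the labelled atoms are C1, S4, C5, C6, C7 and C9: at them C9-C5 forms, S4-C7 breaks, C1-S4 and C7-C6 rise to double bonds, and C9-C1 and C6-C5 drop to single bonds. The labelled atoms bear 0.19 e less charge, whatever its sign, at the transition state than at the reactant end of the path. Take 100 steps computed alike whose labelled atoms bear over 0.10 e less charge, signs aside, at the transition state: acetonitrile in the conductor-like model lowers the barrier in 31 of them, leaves it about the same in 36 and raises it in 33; this step is among the 31 with the lower barrier; in SMD acetonitrile lowers this step's barrier. This step's gas-phase barrier is better taken from ωB97M-V/def2-TZVP, which on the same geometries gives 28.9 kcal/mol.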